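Here is the step as drawn, `COC=[C:1]=[O:4].C[C:8](Cl)=[C:7]=O>>CO/C=[C:1]1/[O:4][C:7](=O)[C@:8]1(C)Cl`, and you start with what sits on or next to the reacting atoms. On the left stand two ketenes. In the first, methoxyketene, C1 is the central ketene carbon, doubly bonded to O4 on one side and to a second carbon on the other. That neighbouring carbon carries a methoxy group and one hydrogen, which places the methoxy group next to C1 and on no reacting atom itself. And the other ketene? Its central carbon is C7, which has its own doubly bonded oxygen, and its outer carbon is C8, which carries a methyl group and a chlorine.

The step drawn here, read from left to right, is a [2+2] cycloaddition of two ketenes to a 4-alkylidene beta-lactone (the diketene type).

What does that mean, atom by atom? Two bonds form. C8-C1 forms, joining the substituted carbon of one ketene to the central carbon of the other. C7-O4 forms, joining the central carbon of that same substituted ketene to the oxygen of methoxyketene. No bond breaks outright. C8-C7 drops to a single bond, and C1-O4 drops to a single bond. Notice what each ketene offers you: methoxyketene reacts across its carbon-oxygen double bond, the other ketene across its carbon-carbon double bond.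

And what stays? The carbon-carbon double bond of methoxyketene stays, and in the product it stands outside the ring, on C1, with the methoxy group on its other carbon. The carbon-oxygen double bond at C7 stays too, as a carbonyl group. The product has a four-membered ring of C1, O4, C7 and C8, with O4 between C1 and C7. C8 now carries four different groups: the methyl group, the chlorine, C1 and C7. It is a stereocentre in the product as drawn.

A path was followed from the saddle point down to both ends. What does it say about the two new bonds, and where does this step stand among its like?

Energies are electronic, at B3LYP-D3(BJ)/def2-SVP in the gas phase, counted from the complex of the two partners; how far a bond has come means the share made of its change in Wiberg bond order between the path's two ends. This step's barrier is 18.3 kcal/mol and its reaction energy -36.5 kcal/mol. At the saddle point C8-C1 measures 1.90 Å (bond order 0.46) and C7-O4 measures 2.39 Å (bond order 0.11). At the saddle point the two forming bonds have come 28% of their way on the mean; its class, 251 steps computed alike, has a median of 33%, with eight of ten from 26% to 44%: this step lies inside that span. Halved at the median of their reaction energies, -30.8 kcal/mol, these steps show a median of 28% at the saddle points of the more downhill half and of 39% in the other half: in this class the bonds have come less far at the saddle points of the more downhill steps; this step is of the more downhill half. Three classes computed alike, in the order of their median reaction energies, each with that median and with the median of how far the bonds have come at its saddle points: 158 steps of the kind a 1,3-dipolar cycloaddition of an azimine to an alkyne: -51.5 kcal/mol, 30%; this step's own class, 251 steps: -30.8 kcal/mol, 33%; 632 steps of the kind an electrocyclic ring opening of a cyclobutenone to a vinylketene: -1.5 kcal/mol, 59%. Of every 100 steps of this step's class 97 have the bond in C8-C1's place further along at the saddle point, 0 the one in C7-O4's place, and in 3 the two are level or no call can be made; in this step C8-C1 is the further along. Within 11 points of the median of this step's class: there lie eight of ten or more of its steps, and so much a next step of the class has to allow for; less far the more downhill that next step is.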